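In `CC(=O)[C:2]#[N+:4][S-:1].C/[N:6]=[CH:9]/CC(F)F>>CC(=O)[C:2]1=[N:4][S:1][C@@H:9](CC(F)F)[N:6]1C`, the bonds to be made are C2-N6 and S1-C9; does any bond have to be broken?

As drawn, from left to right, this step is a 1,3-dipolar cycloaddition of a nitrile sulfide to an imine.

No atom leaves its partner, and no bond on the drawing breaks outright. C2-N4, drawn triple in the nitrile sulfide, is drawn double in the product, and N6-C9 drops to a single bond.

What does the nitrile sulfide bring to the step? It is a chain of three atoms: C2, N4 and S1. C2 carries an acetyl group, N4 a formal positive charge, and the terminal S1 a formal negative charge.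

And the imine? Its double bond joins N6 to C9. N6 carries a methyl group; C9 carries one hydrogen and a methylene group that ends in a difluoromethyl group.

What stands on the product side? A single neutral molecule with a five-membered ring, which runs C2, N4, S1, C9, N6 and back to C2. Neither formal charge remains on N4 or S1. C9 is a stereocentre, drawn with one defined configuration.

A reaction energy is the difference between the separate, relaxed molecules of the two sides; both levels are run on one set of geometries, from B3LYP-D3(BJ)/def2-SVP; the comparison is of electronic energies in the gas phase.

This step's reaction energy is -46.0 kcal/mol at B3LYP-D3(BJ)/def2-SVP and -40.4 kcal/mol at B3LYP-D3(BJ)/def2-TZVP: a shift of +5.6 kcal/mol.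

For this class (69 counted steps), the shift has its median at +5.1 kcal/mol; +3.6 kcal/mol to +6.6 kcal/mol holds eight of ten; this step, one of those counted, lies inside that span.

For a further step in this class, add 5.1 kcal/mol to the value at B3LYP-D3(BJ)/def2-SVP, and the result estimates that step's reaction energy at B3LYP-D3(BJ)/def2-TZVP, allowing 1.5 kcal/mol, as far as that span reaches from the median; such a margin covers the move from one level to the other and says nothing of the error left at the second.

Applied to this step, the rule turns -46.0 kcal/mol into -40.9 kcal/mol (plus 5.1 kcal/mol), against -40.4 kcal/mol at B3LYP-D3(BJ)/def2-TZVP; the two values lie 0.5 kcal/mol apart, inside the margin. B3LYP-D3(BJ)/def2-TZVP puts this step's reaction energy too high: on the same geometries ωB97M-V/def2-TZVP gives -51.3 kcal/mol.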